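In `C=[C:8]([C:3]#N)[C:6](N)=[O:1]>>C=[C:8]=[C:6](N)[O:1][C:3]#N`, the bond C3-O1 has to be made and the bond C8-C3 has to be broken. Sorted by what happens to the bonds, this step stands with steps that start from one molecule, from two public data sets, recomputed at one level, in which likewise a carbon-oxygen bond forms, a carbon-carbon bond breaks, a carbon-carbon single bond becomes a double bond and a carbon-oxygen double bond becomes a single bond. The sorting looks at the changing bonds and at which of them share an atom, at nothing beyond in the molecule; the members hold up to 10 non-hydrogen atoms. The reactant is a primary amide of acrylic acid with a cyano group on its inner alkene carbon. Its carbonyl carbon C6 bears the amino group and the doubly bonded O1, and a single bond joins C6 to C8. C8 is that inner alkene carbon: a double bond ties it to a methylene end, and a single bond ties it to C3, the cyano carbon, whose triple bond runs to a terminal nitrogen atom. The four reacting atoms are linked in one open chain, in the order C3, C8, C6, O1, with C3 and O1 at its two ends. At the saddle point these atoms form a ring of four atoms. In the same step C6-O1 drops to a single bond and C6-C8 rises to a double bond. The product is an allene: C8 now bears two double bonds, one to C6 and one to the methylene carbon. C6 carries the amino group and the singly bonded O1, which now bridges C6 and C3, and C3 bears O1 in place of C8, next to its triple bond to nitrogen. The two barriers told here count from the minimum at the reactant end of the path; in this class one molecule passes through the saddle point; all at B3LYP-D3(BJ)/def2-SVP, geometries and harmonic frequencies too, as an ideal gas at 298.15 K and 1 atm. To reach a free energy of activation the electronic barrier is corrected for zero-point energy, for thermal enthalpy and, through minus the temperature times its change, for entropy. In free energy the barrier of this step reads 84.6 kcal/mol, in electronic energy 85.9 kcal/mol: they differ by the correction, -1.3 kcal/mol. 244 of this class's steps give a median correction of -1.8 kcal/mol; their middle four fifths span -3.2 kcal/mol to -0.4 kcal/mol; the step told here lies inside that range. To estimate a further step of this class, take 1.8 kcal/mol off its electronic barrier and expect to be within 1.4 kcal/mol, as for at least four in five counted steps. The rule's answer for this step is 84.1 kcal/mol, the calculated barrier 84.6 kcal/mol; they part by 0.5 kcal/mol: inside the margin.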